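Which bonds have to be made and broken in `C[C:3](N)=[N+:8]=[CH-:5].C[CH3:1]>>C[C:3](N)([N:8]=[CH2:5])[CH2:1]C`, and how does the barrier of this step differ between two calculations on one set of geometries? The steps of one class all share one pattern of changing bonds between the same elements; in this step a carbon-carbon bond forms, a carbon-hydrogen bond forms, a carbon-hydrogen bond breaks and a carbon-nitrogen double bond becomes a single bond; the members are steps that start from two molecules, taken from a public data set and computed anew. The sorting looks at the changing bonds and at which of them share an atom, at nothing beyond in the molecules; the members hold up to 9 non-hydrogen atoms.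

The bonds to make are C5-H1 and C3-C1, the bond to break is C1-H1, and C3-N8 drops to a single bond. One reactant is an open chain of three heavy atoms, C3, N8 and C5, linked by two cumulated double bonds. C3 carries a methyl group and an amino group. N8, in the middle, has a formal positive charge, and C5, at the end, carries one hydrogen and a formal negative charge. The other reactant is ethane: C1 is one of its two carbons, and H1 is one of the three hydrogens on C1. H1 passes from C1 to C5, and the remaining ethyl group goes onto C3. In the product, C3 is a saturated carbon bearing the methyl, amino and ethyl groups and N8, while C5 is a methylene end with two hydrogens, and both formal charges are gone.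

On geometries from B3LYP-D3(BJ)/def2-SVP throughout: electronic energies in the gas phase, with barriers from the separated molecules. Between B3LYP/def2-SVP and B3LYP-D3(BJ)/def2-SVP this step's barrier moves by -6.1 kcal/mol: from 34.7 kcal/mol to 28.6 kcal/mol. Over 54 steps of the class, computed alike, that change has a median of -5.5 kcal/mol; its middle eight tenths run from -7.0 kcal/mol to -4.3 kcal/mol: this step lies inside that span. To estimate the barrier at B3LYP-D3(BJ)/def2-SVP of a next step computed alike, take its barrier at B3LYP/def2-SVP, add the median of the class and keep 1.5 kcal/mol as allowance; eight of ten or more of the counted steps lay inside. This step's own barriers, 34.7 kcal/mol at B3LYP/def2-SVP and 28.6 kcal/mol at B3LYP-D3(BJ)/def2-SVP, differ by 6.1 kcal/mol; the class's median added gives a sum of 29.2 kcal/mol, 0.6 kcal/mol away: within the allowance. This step belongs to the 54 steps counted.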